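`CC[C@H:5]([CH2:2]C(F)(F)F)[O:6][C:3](SC)=[S:9]>>CC/[CH:5]=[CH:2]/C(F)(F)F.CS[C:3](=[O:6])[SH:9]`

`CCOC(=O)[CH2:2][C@@H:5](CC)[O:6][C:3](SC)=[S:9]>>CCOC(=O)/[CH:2]=[CH:5]/CC.CS[C:3](=[O:6])[SH:9]`

The two reactions drawn here belong to one class: read from left to right, each is a Chugaev elimination.

The core is the same in the trifluoromethyl member and the ethoxycarbonyl member. Each starting molecule is a methyl xanthate of a secondary alcohol: C5 carries an ethyl group, a hydrogen and O6, and O6 is joined to C3, the thiocarbonyl carbon, which holds a methylthio group and a double bond to S9. C2 is the methylene carbon beside C5, and H2 is one of its hydrogens.

In both members S9 takes H2: the H2-S9 bond forms, the H2-C2 bond breaks and the C5-O6 bond breaks. C2-C5 rises to a double bond, O6-C3 rises to a double bond, and C3-S9 drops to a single bond. H2, C2, C5, O6, C3 and S9 make up the ring of six reacting atoms at the transition state.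

The one group that is changed sits on C2, an atom that loses its bond to H2 and ends up in the new double bond. In the trifluoromethyl member it is the trifluoromethyl group; in the ethoxycarbonyl member it is an ethyl ester, attached through its carbonyl carbon.

Each reaction gives two products. One is an alkene with the ethyl group on C5 and the changed group on C2, drawn trans across the C2-C5 double bond. The other is one molecule for both members: C3 now bears O6 as a carbonyl oxygen, the methylthio group, and S9, which carries the former H2 as a thiol.

All barriers here come from one level, B3LYP-D3(BJ)/def2-SVP, in the gas phase; a gap is called only where it is larger than 1.0 kcal/mol; no structure is optimised anew for the other kind of energy: geometries and harmonic frequencies are those of B3LYP-D3(BJ)/def2-SVP; a barrier means, for both members, the height above the reactant at its lowest located minimum; for the free energies every molecule counts as an ideal gas at 1 atm and 298.15 K.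

For the trifluoromethyl member the barrier in electronic energy is 37.4 kcal/mol, for the ethoxycarbonyl member it is 34.3 kcal/mol; the gap is 3.1 kcal/mol, and the lower barrier is the ethoxycarbonyl member's.

The trifluoromethyl member's barrier stands at 31.7 kcal/mol and the ethoxycarbonyl member's at 28.5 kcal/mol in free energy: the two lie 3.2 kcal/mol apart, and the ethoxycarbonyl member has the lower barrier.

The change from electronic energy to free energy moves the trifluoromethyl member's barrier by -5.7 kcal/mol and the ethoxycarbonyl member's by -5.8 kcal/mol; taken as the ethoxycarbonyl member's barrier less the trifluoromethyl member's, the gap is -3.1 kcal/mol in electronic energy and -3.2 kcal/mol in free energy, a move of 0.1 kcal/mol.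

With 119 pairs of 134 reactions of this class counted, by size, the median move is 5.3 kcal/mol for a barrier and 0.7 kcal/mol for a gap, and eight gaps of ten move by 1.5 kcal/mol or less; 86 of the pairs have a gap that is called in electronic energy: in free energy the order is kept in 69 of these, turned round in none and too close to call in 17; this pair is among those counted.

With a further pair of the class in view, the gap in free energy is estimated as the gap in electronic energy, plus or minus 1.5 kcal/mol in eight cases of ten; against a gap's 0.7 kcal/mol, a barrier's own median move is 5.3 kcal/mol: twice as much or more; how true the harmonic treatment is lies outside these numbers.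

Worked on this pair: a move of 0.1 kcal/mol, within the allowance of 1.5 kcal/mol; the order of the two holds, with the ethoxycarbonyl member the lower in electronic energy as in free energy.

How often such an estimate holds was counted on some computed cases of the class; for further cases it may hold less often.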